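`O=[N+]([O-])c1cccc([C:3]#[N+:1][S-:2])c1.CS[CH:4]=[CH2:8]`

In the nitrile sulfide, C3 carries an aryl ring with a nitro group in the meta position and is bonded to N1, which bears the formal positive charge; S2 is bonded to N1 and bears the formal negative charge. In the alkene partner, C4 carries a methylthio group and one hydrogen, while C8 is a terminal methylene. The reaction as drawn is `O=[N+]([O-])c1cccc([C:3]#[N+:1][S-:2])c1.CS[CH:4]=[CH2:8]>>CS[C@H:4]1[C:3](c2cccc([N+](=O)[O-])c2)=[N:1][S:2][CH2:8]1`. As drawn, from left to right, this step is a 1,3-dipolar cycloaddition of a nitrile sulfide to an alkene.

The labels on the two sides tell which atoms meet: C3-C4 forms, joining the aryl-bearing carbon to the carbon with the methylthio group, and S2-C8 forms, joining the terminal sulfur to the methylene. C4-C8 drops to a single bond, and C3-N1 is drawn triple on the left and double on the right. N1 keeps its two neighbours, C3 and S2, on both sides. The product holds a five-membered ring in which sulfur and nitrogen are neighbours. The aryl ring stays on C3 and the methylthio group stays on C4, both outside that ring. The nitro group and the methyl group on sulfur take no part in any drawn change. C4 ends up with four different groups, and the product is drawn with a defined configuration there.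

Throughout, the level is B3LYP-D3(BJ)/def2-SVP in the gas phase and the energies are given in electronic energy, unless something else is named; a barrier is counted from the complex of the two partners. For the bonds, bond orders are Wiberg bond orders in the IAO basis. The path runs in one stage. The pairs to look at are C3 with C4 and S2 with C8. 27% into the stretch of the path in which the bonds change, the electronic energy at B3LYP-D3(BJ)/def2-SVP in the gas phase stands at 13.4 kcal/mol above the complex of the two partners; C3-C4 is 2.48 Å long (bond order 0.13), S2-C8 is 2.79 Å long (0.16).

Where does the transition state lie? The transition state lies at 41% of the stretch of the path in which the bonds change. How high is that saddle point? The calculation gives a 14.9 kcal/mol barrier in electronic energy above the complex of the two partners at B3LYP-D3(BJ)/def2-SVP in the gas phase. Beside it stands a 17.6 kcal/mol barrier in electronic energy above the complex of the two partners at ωB97M-V/def2-TZVP//B3LYP-D3(BJ)/def2-SVP in the gas phase. Is the transition state early or late? Judged by how far the bond changes have come, the transition state is early.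

The same pairs, C3 with C4 and S2 with C8, come up again on the other side of the saddle point. 76% into the stretch of the path in which the bonds change, the electronic energy at B3LYP-D3(BJ)/def2-SVP in the gas phase stands at 3.5 kcal/mol below the complex of the two partners; C3-C4 is 1.81 Å long (bond order 0.81), S2-C8 is 2.35 Å long (0.76). The point at 76% of that stretch is not the path's end: its energy stands 33.0 kcal/mol above the minimum at the product end of the path. The calculation puts the step at a reaction energy of -36.5 kcal/mol in electronic energy between the minima at the two ends of the path at B3LYP-D3(BJ)/def2-SVP in the gas phase. With the geometries unchanged, a better level, ωB97M-V/def2-TZVP, gives this step a reaction energy of -45.7 kcal/mol.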